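Which groups sit on the reacting atoms as drawn? The reaction reads `C#[C:5][N:3](C)[C:2](=O)[O:4]C>>C#[C:5][O:4]C.C[N:3]=[C:2]=O`. The nitrogen N3 of the reactant `C#[C:5][N:3](C)[C:2](=O)[O:4]C` bears three groups: a methyl group, the ethynyl group joined through C5, and the carbonyl carbon C2. C2 in turn carries a doubly bonded oxygen and the methoxy oxygen O4, and O4 bears a methyl group. The reactant is a carbamate ester with an alkyne carbon on its nitrogen. C5 carries N3, a hydrogen-bearing terminal carbon joined by a triple bond, and nothing else.

A class means here the same pattern of bonds that form, break or change their order, between the same elements; its members are steps of two public data sets, computed anew.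

Which atoms take part? There are four: C2, N3, O4 and C5. In the reactant, C2 is bonded to N3 and to O4, and N3 is bonded to C5. O4 and C5 stand apart as drawn, with C2 and N3 as the two atoms between them.

Which bonds change? O4-C5 forms. N3-C5 breaks, and C2-O4 breaks. N3-C2 rises to a double bond. That makes one bond formed and two broken, all in the same step.

What shape do the reacting atoms take on the way? At the saddle point they form a ring of four atoms, running C5, N3, C2, O4.

What comes out? The step gives two molecules. One is `C#[C:5][O:4]C`, methyl ethynyl ether, whose oxygen O4 now bears the alkyne carbon C5. The other is `C[N:3]=[C:2]=O`, methyl isocyanate, whose carbon C2 now bears two double bonds, to N3 and to the carbonyl oxygen.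

Geometries from B3LYP-D3(BJ)/def2-SVP; on them electronic energies in the gas phase, barriers from the minimum at the reactant end of the path.

From M06-2X/def2-TZVP to ωB97M-V/def2-TZVP this step's barrier goes from 76.6 kcal/mol to 73.0 kcal/mol: by -3.6 kcal/mol. That move has a median of -3.2 kcal/mol in its class (143 steps computed alike) and runs from -3.8 kcal/mol to -2.0 kcal/mol in eight of ten: this step lies inside that span. A next step of this class computed alike: its barrier at M06-2X/def2-TZVP plus the class's median, give or take 1.2 kcal/mol, is what to expect at ωB97M-V/def2-TZVP: it held in eight of ten or more of these steps. This step's own sum, 73.4 kcal/mol, misses its barrier at ωB97M-V/def2-TZVP by 0.4 kcal/mol: within the allowance; with nothing added the two barriers lie 3.6 kcal/mol apart; this step is one of the 143 steps counted.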